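How high is the barrier in this step? I turn to the drawing: `CC(C)=C1C[C@@]2(C)[C@H](CC[C:2](=[O:5])[C@@H]2C)CC1=O.[RuH:6]1<-2<-3<-4<-5<-6(<-[NH:4](C)CC[O]1)<-[cH]1[cH]6[cH]5[cH]2[cH]4[cH]13>>CC(C)=C1C[C@@]2(C)[C@H](CC[C@H:2]([OH:5])[C@@H]2C)CC1=O.[Ru:6]<-1<-2<-3<-4<-56([N:4](CC[O]6)C)<-[cH]6[cH]1[cH]2[cH]3[cH]5[cH]46`. As drawn, the step is a transfer of two hydrogens, one from ruthenium and one from nitrogen, to a carbonyl group. At the start Ru6 holds benzene and an amino alkoxide. H6 sits on Ru6, and H4 sits on N4. Geometries and energies rest on OrbMol v2 (a neural network potential). The partner is built on fused six-membered rings. C2-O5 is a ketone on one of them, and the ring carbon beside C2 carries a methyl group. As the drawing has it, C2-H6 and O5-H4 form while Ru6-H6 and N4-H4 break. This is a single step of the cycle, from a complex treated as already formed. The two drawn molecules make up a single complex at the start and at the end.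

The forecaster saw the drawing, the kind of step, the method and a note on the starting form, and no number. The forecaster read a metal hydride and a polarised proton on the amine nitrogen, a pair that met the carbonyl across a six-membered ring. It reasoned that benzene and the chelating alkoxide made the metal electron-rich and the hydride quite nucleophilic, and that the alkoxide oxygen would donate into the metal as the amide formed. It judged the start to be a hydrogen-bonded pair with H4 already reaching toward O5, which banked part of the attraction. It expected a small barrier for a concerted gas-phase transfer of this type, raised somewhat by the crowding around C2 and by a ketone being a poorer acceptor than an aldehyde. It reasoned that trading a ketone and a metal hydride for an alcohol and an unsaturated amido complex came out close to balanced and slightly uphill, with the alcohol staying hydrogen-bonded to the basic amide nitrogen. For the saddle point it expected hydride transfer well advanced but incomplete, with proton transfer lagging or nearly synchronous.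

OrbMol v2 aims to copy ωB97M-V/def2-TZVPD; a small network taught at that level on like steps corrected its electronic energies. I go to the energies now. The scale is gas-phase electronic energy, from the first minimum. I find a saddle point 16.7 kcal/mol above the start. The start is one located arrangement of the partners, in one conformer, which need not be the lowest. On the barrier the forecaster gave 10.0 kcal/mol, which is 6.7 kcal/mol too low. Zero-point energy is left out of the electronic energies, and a hydrogen moves in this step. Now I take the end of the step. The end lies 7.0 kcal/mol above the start. That leaves 9.7 kcal/mol for the reverse step. For the end minus the start the forecast came to 3.0 kcal/mol, 4.0 kcal/mol too low.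

Now the bonds. I read the hydride first. C2-H6 reads 1.22 Å at the top. For C2-H6 at the transition state the forecast stood at 1.55 Å, 0.33 Å too long. At the top Ru6-H6 reads 1.88 Å. The guess for Ru6-H6 at the saddle point, 1.74 Å, ended up 0.14 Å too short. At the top the angle Ru6-H6-C2 comes to 156°. Then I read the proton. O5-H4 is 1.30 Å at the top. N4-H4 comes to 1.19 Å at the top. At the top the angle N4-H4-O5 comes to 170°. O5-C2 is 1.33 Å at the top. At the saddle point the hydride lies nearer to carbon than to the metal but still bridges both, and the proton is on the move. No bond lengths are given for the start and the end, as too few were checked. A stop on the way, at an ion pair in which only the hydride has moved, is not ruled out by this method, and it would mean a second saddle point.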